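`C[C:8](C)=[N+:5]=[N-:2].C/[CH:4]=[CH:6]/C>>C[C:8]1(C)[N:5]=[N:2][C@H:6](C)[C@H:4]1C`

`C[C:8](C)=[N+:5]=[N-:2].C/[CH:6]=[CH:4]/C=O>>C[C:8]1(C)[N:5]=[N:2][C@@H:6](C)[C@@H:4]1C=O`

The pair shown is made of two reactions of a single class: from left to right as drawn, a 1,3-dipolar cycloaddition of a diazo compound to an alkene each time.

The methyl member and the formyl member start from one and the same diazo compound on the left-hand side: C8 carries two methyl groups and is doubly bonded to N5, which is doubly bonded to the terminal N2, with a positive formal charge on N5 and a negative one on N2. Its partner on the left-hand side is an alkene with the double bond C4-C6, and C6 carries a methyl group in both members. The right-hand side is in each case a single molecule, a ring of five atoms running C8, N5, N2, C6, C4 and back to C8. Two bonds form, C8-C4 and N2-C6. C8-N5 drops to a single bond, C4-C6 drops to a single bond, and the formal charges on N5 and N2 are gone. The one group that is changed stands on C4: the methyl member has a methyl group there, the formyl member a formyl group. C4 is an atom whose bonds change. The group sits directly on it on both sides: on the left-hand side at one end of the double bond, on the right-hand side on the ring atom between C8 and C6.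

Both reaction energies are defined alike: the difference between the separate, relaxed molecules of the two sides, with the left-hand side subtracted; the same structures, those optimised in the gas phase, are used in both media; what is compared throughout is the electronic reaction energy at B3LYP-D3(BJ)/def2-SVP; reaction energies are ranked with their signs, the more negative being the lower, and not ranked at 1.0 kcal/mol or less apart. The methyl member has a reaction energy of -35.2 kcal/mol in the gas phase, the formyl member one of -31.6 kcal/mol: the methyl member is lower in reaction energy by 3.6 kcal/mol. In a conductor-like polarizable continuum model of toluene the reaction energy of the methyl member is -36.3 kcal/mol and that of the formyl member -32.0 kcal/mol: a difference of 4.3 kcal/mol, and the methyl member lies lower. The difference, the formyl member's reaction energy less the methyl member's, is what a formal exchange would cost or give: the formyl member's reaction forwards together with the methyl member's backwards. The methyl member's reaction energy shifts by -1.1 kcal/mol between the gas phase and the conductor-like model of toluene; the formyl member's shifts by -0.4 kcal/mol; with its sign, the difference is +3.6 kcal/mol before and +4.3 kcal/mol after the change, 0.7 kcal/mol apart. For this class the count runs over 132 pairs, which draw on 150 reactions: this change of medium shifts a reaction energy by 0.9 kcal/mol and the difference within a pair by 0.3 kcal/mol, median sizes; in eight pairs out of ten the difference changes by at most 0.7 kcal/mol; a lower member can be named in the gas phase in 92 pairs: in the conductor-like model of toluene the same member is lower in 88, the other in none, and the call is too close in 4; that count includes this pair. For one more pair from the class, estimate the difference in the conductor-like model of toluene by the one in the gas phase; eight times out of ten the two lie within 0.7 kcal/mol; in 88 of the 92 ranked pairs the lower member stays the same; one reaction energy alone shifts by 0.9 kcal/mol in the median, at least double the 0.3 kcal/mol of a difference; agreement between the two settings is counted; the accuracy of the continuum model is a separate matter. Held against that rule, this pair's difference changes by 0.7 kcal/mol, within the rule's 0.7 kcal/mol; the methyl member stays the lower member, in the gas phase and in the conductor-like model of toluene.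

How often such an estimate holds was counted on some computed cases of the class; for further cases it may hold less often.

The gas-phase reaction energies are better taken from ωB97M-V/def2-TZVP, which on the same geometries gives -42.9 kcal/mol for the methyl member and -39.2 kcal/mol for the formyl member.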